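Which bonds does this step make, which does it remove, and what stands at its reacting atoms? The step as drawn is `FC(F)(F)[C:5]([CH:9]=[CH2:2])=[O:8].C1CO[CH:6]=[CH:1]C1>>FC(F)(F)[C:5]1=[CH:9][CH2:2][C@H:1]2CCCO[C@H:6]2[O:8]1`. As drawn, from left to right, this step is a hetero-Diels-Alder reaction of a heterodiene with an alkene.

The trifluoromethyl group sits on C5, the carbonyl carbon of the ketone, which holds O8 by its double bond and is also bonded to C9. The heterodiene is the chain of C2, C9, C5 and O8: C2 is a methylene end and C9 bears one hydrogen. The alkene partner is a cyclic enol ether, a six-membered ring with one oxygen, and its double bond joins C1 and C6. C6 is bonded to the ring oxygen and bears one hydrogen; C1 bears one hydrogen and a ring methylene group.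

The product is one molecule with two fused six-membered rings that share C1 and C6. The new ring holds O8, C5, C9, C2, C1 and C6. Two bonds form: C2-C1 and O8-C6. No pair of bonded atoms comes apart. C2-C9, C5-O8 and C1-C6 each drop to a single bond, and C9-C5 rises to a double bond. In the product, C6 carries two oxygens, and C1 and C6 are drawn as stereocentres.

Electronic energies in the gas phase are used throughout; the two levels differ in how the energy is computed, not in the structures: the geometries are those of B3LYP-D3(BJ)/def2-SVP; reaction energies are differences between the separate, relaxed molecules of the two sides. At B3LYP-D3(BJ)/def2-SVP this step's reaction energy is -37.4 kcal/mol; at B3LYP-D3(BJ)/def2-TZVP it is -30.0 kcal/mol: the reaction energy shifts by +7.4 kcal/mol. Among the 174 steps counted for this class, the median shift is +7.1 kcal/mol, with eight of ten between +6.6 kcal/mol and +7.9 kcal/mol; among those counted, this step lies inside that span. For a further step of this class, its reaction energy at B3LYP-D3(BJ)/def2-SVP plus 7.1 kcal/mol stands for the one at B3LYP-D3(BJ)/def2-TZVP, give or take 0.8 kcal/mol, that span's farthest reach from its median; it is the shift's spread that the margin measures: how near either level comes to the true value is another matter. Applied to this step, the rule turns -37.4 kcal/mol into -30.3 kcal/mol (plus 7.1 kcal/mol); at B3LYP-D3(BJ)/def2-TZVP the calculation gives -30.0 kcal/mol; the two values lie 0.3 kcal/mol apart, inside the margin.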